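`C[c:7]1nc[cH:6][n:4][n:2]1.FC(F)(F)[C:9]#[CH:3]`

Which bonds between C7, C9, C6, C3, N2 and N4 have to be made and broken in `C[c:7]1nc[cH:6][n:4][n:2]1.FC(F)(F)[C:9]#[CH:3]>>C[c:7]1nc[cH:6][cH:3][c:9]1C(F)(F)F.[N:4]#[N:2]`? The step drawn here, read from left to right, is a Diels-Alder reaction of a triazine or pyridazine with an alkyne in which dinitrogen leaves in the same kinetic step. From the saddle point the path followed at this level leads down to the aromatic ring and dinitrogen and passes the bicyclic adduct's geometry without stopping at a minimum. You make C7-C9 and C6-C3, and you break C7-N2 and N4-C6. What are you starting from? The molecule on the left is a triazine, a ring of six atoms with three nitrogens and a methyl group as its one substituent. The methyl group stands on C7, whose ring neighbours are N2 and an unlabelled nitrogen, and C6 carries a hydrogen and is bonded to N4. N2 and N4 are bonded to each other in that ring. Its partner is an alkyne with a triple bond between C9 and C3: C9 carries the trifluoromethyl group, C3 a hydrogen. And on the right? One product is a pyridine, a ring of six atoms with one nitrogen, bearing a methyl group and a trifluoromethyl group on neighbouring carbons. Those carbons are C7 and C9, and the ring runs on from C9 through C3 to C6. The other product is dinitrogen, with N2 and N4 joined by a triple bond. The energies are electronic, in the gas phase; one set of geometries, optimised at B3LYP-D3(BJ)/def2-SVP, serves both levels; by reaction energy is meant the difference between the separate, relaxed molecules of the two sides. From B3LYP/def2-SVP to B3LYP-D3(BJ)/def2-SVP this step's reaction energy goes from -101.5 kcal/mol to -104.8 kcal/mol; the shift is -3.3 kcal/mol. For this class (156 counted steps), the median shift is -3.9 kcal/mol, with eight of ten between -5.6 kcal/mol and -2.8 kcal/mol; this step, one of those counted, lies inside that span. As to a further step of the class, its reaction energy at B3LYP/def2-SVP less 3.9 kcal/mol stands for the one at B3LYP-D3(BJ)/def2-SVP, with a margin of 1.7 kcal/mol (how far the span above reaches from its median); the margin is on the shift between the two levels alone, not on how accurate either level is. Worked on this step, -101.5 kcal/mol less 3.9 kcal/mol makes -105.4 kcal/mol; at B3LYP-D3(BJ)/def2-SVP the calculation gives -104.8 kcal/mol; the difference, 0.6 kcal/mol, is inside the margin.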